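`COC(=O)c1ccc([C:1]2=[CH:9][O:7][C:6]2(C)C)cc1>>COC(=O)c1ccc([C:1]([CH:9]=[O:7])=[C:6](C)C)cc1`

`C[C:6]1(C)[O:7][CH:9]=[C:1]1C1CCC1>>C[C:6](C)=[C:1](C1CCC1)[CH:9]=[O:7]`

The two reactions shown share their class: either one, taken from left to right as drawn, is a four-electron ring opening of a 2H-oxete.

The single change between the two structures is the group on C1: a 4-(methoxycarbonyl)phenyl group in the 4-(methoxycarbonyl)phenyl member, a cyclobutyl group in the cyclobutyl member. The left-hand side of each reaction is a four-membered ring of three carbons and one oxygen, with one double bond inside the ring. Its atoms run C1, C9, O7, C6 and back to C1; the double bond is C9-C1, C9 carries one hydrogen, and C6 carries two methyl groups. The right-hand side is an open-chain aldehyde, in which C9 and O7 make up the aldehyde group and C6 with its methyl groups is the far end of an alkene. O7-C6 breaks, and it is the one bond that is gone; the right-hand side joins no pair of atoms that stood unbonded on the left-hand side. O7-C9 rises to a double bond, C1-C6 rises to a double bond, and C9-C1 drops to a single bond. On both sides the changed group sits directly on C1, an atom whose bonds change. In the 4-(methoxycarbonyl)phenyl member a benzene ring carbon is bonded to C1, and the ester group stands para to that carbon, further off. In the cyclobutyl member one ring carbon of the cyclobutyl group is bonded to C1.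

Neither the kind of energy nor the medium changes: each number is an electronic reaction energy in the gas phase; lower means further towards the negative; at 1.0 kcal/mol or less apart, two reaction energies are too close to call; the four numbers rest on the structures optimised at B3LYP-D3(BJ)/def2-SVP; right-hand side less left-hand side, taken between the reactant and the product, each at its lowest located minimum: that is either member's reaction energy. For the reaction energy at B3LYP/def2-SVP the calculation returns -17.1 kcal/mol for the 4-(methoxycarbonyl)phenyl member and -19.8 kcal/mol for the cyclobutyl member; the cyclobutyl member's reaction energy is the lower of the two, by 2.7 kcal/mol. Taken at B3LYP-D3(BJ)/def2-SVP, the reaction energy is -18.2 kcal/mol in the 4-(methoxycarbonyl)phenyl member's case and -20.9 kcal/mol in the cyclobutyl member's, so that the cyclobutyl member lies 2.7 kcal/mol lower. On paper, the cyclobutyl member's reaction forwards and the 4-(methoxycarbonyl)phenyl member's backwards add up to an exchange, whose energy is the cyclobutyl member's reaction energy less the 4-(methoxycarbonyl)phenyl member's. Putting B3LYP-D3(BJ)/def2-SVP in place of B3LYP/def2-SVP shifts the 4-(methoxycarbonyl)phenyl member's reaction energy by -1.1 kcal/mol and the cyclobutyl member's by -1.1 kcal/mol; the difference is -2.7 kcal/mol both times: unchanged to the tenth. In this class, where 368 pairs of 264 reactions are counted, the median sizes are 0.6 kcal/mol for the shift of a reaction energy and 0.3 kcal/mol for the change of a difference; in eight pairs out of ten the change stays at 0.6 kcal/mol or less; a lower member can be named at B3LYP/def2-SVP in 310 pairs: at B3LYP-D3(BJ)/def2-SVP the same member is lower in 297, the other in none, and the call is too close in 13; that count includes this pair. Given a further pair from this class, carry the difference at B3LYP/def2-SVP over unchanged; eight times out of ten the difference at B3LYP-D3(BJ)/def2-SVP lies within 0.6 kcal/mol of that; of the 310 ranked pairs the ranking survives in 297; for a single reaction energy the median shift is 0.6 kcal/mol, two times the difference's 0.3 kcal/mol or more; agreement between the two settings is counted; the accuracy of either level is a separate matter. The rule holds exactly here: the difference is the same to the tenth at both settings; at B3LYP/def2-SVP as at B3LYP-D3(BJ)/def2-SVP, the lower reaction energy belongs to the cyclobutyl member.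

How often such an estimate holds was counted on some computed cases of the class; for further cases it may hold less often.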